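Student: Looking at `CN=[C:2]=[N:5]C.O=[N+]([O-])c1cccc([C:8](=[O:6])[OH:3])c1>>C/N=[C:2](/[NH:5]C)[O:6][C:8](c1cccc([N+](=O)[O-])c1)=[O:3]`, what has to be made and what has to be broken here, atom by atom?

Tutor: N5-H3 and C2-O6 have to be made, and O3-H3 has to be broken. As drawn, from left to right, this step is an addition of a carboxylic acid to a carbodiimide over a ring of six, giving the O-acylisourea. Take the left side. The first molecule is a carbodiimide with a methyl group on each of its two nitrogen atoms. Its central carbon is C2, which has a double bond to N5 and a double bond to the other nitrogen. Neither C2 nor N5 carries a hydrogen on this side. The second molecule is a benzoic acid with a nitro group meta to the carboxyl group. In the carboxyl group, C8 is attached to the benzene ring, O6 is the carbonyl oxygen, and O3 is the hydroxyl oxygen that carries H3. Both molecules are neutral overall, and the formal charges of the second stand within the nitro group, plus on its nitrogen and minus on one of its oxygen atoms.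

Now the right side, which is a single molecule holding every atom of both reactants. H3 passes from O3 to N5. N5-C2 drops to a single bond, and N5 now bears C2, its methyl group and the former H3. C2 has three neighbours: N5, O6 and the second nitrogen, which is joined to it by a double bond and bears the other methyl group. O6-C8 drops to a single bond, and O6 now bridges C2 and C8. C8-O3 rises to a double bond, and O3 is the carbonyl oxygen of the product.

By reaction energy is meant the difference between the separate, relaxed molecules of the two sides; the comparison is of electronic energies in the gas phase; one set of geometries, optimised at B3LYP-D3(BJ)/def2-SVP, serves both levels. At M06-2X/def2-TZVP this step's reaction energy is -17.5 kcal/mol; at ωB97M-V/def2-TZVP it is -18.5 kcal/mol; that is a shift of -1.0 kcal/mol. Within the class, over 49 counted steps, the shift has a median of -1.0 kcal/mol, eight of ten from -1.3 kcal/mol to -0.8 kcal/mol; this step is among those counted and lies inside that span. With a further step of this class in hand, the estimate of the reaction energy at ωB97M-V/def2-TZVP is the value at M06-2X/def2-TZVP less 1.0 kcal/mol; the margin is 0.3 kcal/mol (how far the span above reaches from its median); the margin tells how well the one level can stand in for the other in this class, not how accurate either is. On this step -17.5 kcal/mol less 1.0 kcal/mol gives -18.5 kcal/mol, which is the value computed at ωB97M-V/def2-TZVP to the tenth.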